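The forecaster could see two drawn structures and the list of bonds that change. The starting ether is `C1CCC(/[CH:6]=[CH:8]\[CH2:2][O:7][CH:9]=[CH2:3])C1`, the aldehyde that comes out of it is `C1CCC([C@H:6]([CH2:3][CH:9]=[O:7])[CH:8]=[CH2:2])C1`. No length, no energy and no bond order of the saddle point was at hand, only the level and the medium for which a barrier was asked.

What do the drawings alone say? A cyclopentyl ring hangs on C6, which is joined by a cis double bond to C8. C8 carries the methylene carbon C2, and C2 is bonded to the ether oxygen O7. On the other side of O7 stands a vinyl group, C9 and then the terminal carbon C3. In the rearrangement C3-C6 forms and O7-C2 breaks. In the same step C9-O7 rises to a double bond and C2-C8 rises to a double bond, while C3-C9 drops to a single bond and C8-C6 drops to a single bond. The reacting atoms make up a ring of six at the transition state, and its shape is a chair.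

How was the geometry of that ring approached? The forecaster reasoned that the carbon-oxygen bond would be stretched while the new carbon-carbon bond would still be long. It thought that the six-membered ring would keep the two partial bonds at roughly comparable advancement.

Where on the path should the saddle point lie? The forecaster argued that turning an enol ether into an aldehyde should release energy, which should pull the transition state before the midpoint. It judged that the amount of bond reorganisation should outweigh this, so that the guess was a central transition state.

How high should the barrier be? The forecaster assumed a usual gas-phase range for ethers of this kind that carry no activating group. It expected the cis alkene and the secondary carbon at the forming bond to push the value upward slightly within that range.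

Now to the optimised saddle point, beginning with the new carbon-carbon bond. The calculation finds C3-C6 measuring 2.40 Å at the transition state, against C3-C6 measuring 1.56 Å at the product end of the path. The blind forecast of 2.20 Å for C3-C6 at the transition state was 0.20 Å too short.

The next question is the carbon-oxygen bond that opens. It starts with O7-C2 measuring 1.43 Å at the reactant end of the path, and the saddle point has O7-C2 measuring 1.94 Å at the transition state. On this distance, the forecast of 1.92 Å for O7-C2 was 0.02 Å too short, which counts as a hit.

How far have the two bonds come in terms of bonding? A word on terms is needed here: by bond order is meant the Wiberg bond order in the IAO basis, by charge the IAO charge, at B3LYP-D3(BJ)/def2-SVP. The computed structure shows a bond order of 0.29 for C3-C6 at the transition state and a bond order of 0.42 for O7-C2. On that scale C3-C6 has covered 30% of the way to its product bond order, and O7-C2 has covered 55% of the way to its product bond order. By this measure the two bonds are less evenly advanced than the forecaster expected, with O7-C2 ahead. The four bonds of the ring that only change their order carry a bond order of 1.40 for C9-O7, a bond order of 1.40 for C2-C8 and a bond order of 1.53 for C3-C9, with a bond order of 1.50 for C8-C6.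

What does the motion across the saddle look like? The structure has a single imaginary frequency of 413i cm-1. Within that mode C3-C6 makes up 44% of the stretching of the two forming and breaking bonds in the imaginary mode, and O7-C2 makes up 56% of the stretching of the two forming and breaking bonds in the imaginary mode.

Where, then, does the saddle point stand between the two ends? Over both bonds, on average the two forming and breaking bonds stand at 42% of their change in bond order at the transition state. As to its place on the path, the blind forecast that the transition state would be central holds: this is a central transition state.

Energies come in only now, and their convention has to be fixed: what follows is electronic energy at ωB97M-V/def2-TZVP on geometries from B3LYP-D3(BJ)/def2-SVP in the gas phase wherever nothing else is named, with each barrier counted from the minimum at the reactant end of the path. The rearrangement as a whole comes with a reaction energy of -15.8 kcal/mol in electronic energy between the minima at the two ends of the path at ωB97M-V/def2-TZVP//B3LYP-D3(BJ)/def2-SVP in the gas phase.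

What remains is the height of the climb. The geometry's own method yields a barrier in electronic energy above the minimum at the reactant end of the path at B3LYP-D3(BJ)/def2-SVP in the gas phase that comes to 26.1 kcal/mol. A further functional gives a barrier in electronic energy above the minimum at the reactant end of the path at M06-2X/6-311+G(d,p)//B3LYP-D3(BJ)/def2-SVP in the gas phase that comes to 31.0 kcal/mol. At the reference method the chair-shaped saddle point has a barrier in electronic energy above the minimum at the reactant end of the path at ωB97M-V/def2-TZVP//B3LYP-D3(BJ)/def2-SVP in the gas phase that comes to 31.4 kcal/mol. The blind forecast of 29.0 kcal/mol for the barrier in electronic energy above the minimum at the reactant end of the path at ωB97M-V/def2-TZVP//B3LYP-D3(BJ)/def2-SVP in the gas phase was 2.4 kcal/mol too low.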